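Question: for the step `O=[C:8]([CH:1]=[N+:4]=[N-:9])[CH2:3]Cc1cccc(F)c1>>[N:9]#[N:4].O=[C:8]=[CH:1][CH2:3]Cc1cccc(F)c1`, where along the path does the transition state lie, and in what sequence do the bonds change?

Answer. Three bonds have to be made or broken: C3-C1 forms, C3-C8 breaks and C1-N4 breaks. Two further bonds stay in place but differ between the two sides as drawn: C8-C1 rises to a double bond, and N4-N9 is drawn double on the left and triple on the right.

Now the structures. On the left, C8 is the carbonyl carbon. It carries the oxygen and has two carbon neighbours, C1 and C3. C1 bears one hydrogen and is joined to N4, and N4 is joined to N9, with a positive formal charge on N4 and a negative one on N9. C3 is a methylene carbon. It carries a further methylene group, and that group carries a benzene ring with a single fluorine in the meta position. On the right, the two nitrogen atoms stand as a free molecule. C1 has lost N4 and gained C3, and C8 keeps its oxygen and has C1 as its only carbon neighbour. The chain with the ring is the same on both sides, and C3 is the atom that changes its partner, from C8 to C1.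

The step drawn here, read from left to right, is a Wolff rearrangement.

Three matters are open. Where on the path does the transition state stand? How high is it? Do the bonds at C1, C3 and C8 change together or one after the other?

Following the path needs a common footing. Barriers are counted from the minimum at the reactant end of the path; unless something else is named they are given in electronic energy, in the gas phase, at B3LYP-D3(BJ)/def2-SVP. For the bonds, bond orders are Wiberg bond orders in the IAO basis and charges are IAO charges.

Three distances carry the account: C3-C1, which has to form, and C3-C8 and C1-N4, which have to break. Look at C3 and N4, each seen from its carbon partners: at 3% of the stretch of the path in which the bonds change the electronic energy at B3LYP-D3(BJ)/def2-SVP in the gas phase is 20.0 kcal/mol above the minimum at the reactant end of the path, with C3-C1 at 2.53 Å (bond order 0.01), C3-C8 at 1.54 Å (0.95), C1-N4 at 1.54 Å (1.08).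

Now to the top of the climb and the question of its position. The transition state comes at 39% of the stretch of the path in which the bonds change, and judged by how far the bond changes have come, the transition state is early. The transition state carries a barrier of 43.4 kcal/mol in electronic energy above the minimum at the reactant end of the path at B3LYP-D3(BJ)/def2-SVP in the gas phase. Beside it stands a barrier of 32.9 kcal/mol in electronic energy above the minimum at the reactant end of the path at ωB97M-V/def2-TZVP//B3LYP-D3(BJ)/def2-SVP in the gas phase.

Next comes the sequence, with C1-N4 and the two bonds of C3 as the ones to compare. The path runs in one stage. As for the sequence, along the path C1-N4 changes before C3-C1, and along the path C1-N4 changes before C3-C8. In terms of place on the path, C1-N4 reaches half of its change at 17% of the stretch of the path in which the bonds change, C3-C1 reaches half of its change at 64% of that stretch, and C3-C8 reaches half of its change at 62% of that stretch.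

Now turn to C3 with its two carbon neighbours, and to N4: at 51% of the stretch of the path in which the bonds change the electronic energy at B3LYP-D3(BJ)/def2-SVP in the gas phase is 42.2 kcal/mol above the minimum at the reactant end of the path, with C3-C1 at 2.10 Å (bond order 0.30), C3-C8 at 1.66 Å (0.68), C1-N4 at 2.39 Å (0.09). The point at 51% of that stretch is not the path's end: its energy stands 63.9 kcal/mol above the minimum at the product end of the path. The step carries a reaction energy of -21.7 kcal/mol in electronic energy between the minima at the two ends of the path at B3LYP-D3(BJ)/def2-SVP in the gas phase. B3LYP-D3(BJ)/def2-SVP puts this step's reaction energy too high: on the same geometries ωB97M-V/def2-TZVP gives -32.2 kcal/mol.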